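Could you take me through this step and tell me how high its barrier is?

Gladly. Here it is as drawn: `c1cc2[c:4]([CH2:7]n3ccnc3)cn(c2cc1)-c1ccc(cc1)F.O=C1[N:6]([O:2])C(c2c1cccc2)=O>>c1c(-n2c3ccccc3[c:4](c2)[CH:7]n2ccnc2)ccc(c1)F.c1ccc2C(=O)[N:6]([OH:2])C(=O)c2c1`. Look at the groups around the reacting atoms. C7 carries H7 and a second hydrogen, and it is bonded to C4 of the fused ring system and to a nitrogen of the imidazole ring. In the phthalimide oxyl, O2 bears the unpaired electron and is bonded to N6, and N6 is bonded to two carbonyl carbons. C7-H7 has to break and H7-O2 has to form.

In kind, the step is a hydrogen atom transfer to the phthalimide N-oxyl radical.

What would one predict from these structures alone? The forecaster saw the structures, the changing bonds, the method and the questions, and no number. The forecaster reasoned that losing H7 would give a radical delocalised into the indole ring. It expected the imidazole nitrogen to help further with its lone pair. It judged that the C7-H7 bond should be weaker than an ordinary benzylic one. It reasoned that the two carbonyl groups should make the oxyl electron-poor and that charge transfer toward the oxyl should favour the transition state. It expected these effects to ease the barrier, and it thought that loss of stretching zero-point energy should ease it further.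

The forecaster reasoned that H7 should lie near the middle between C7 and O2 at the saddle. It thought that an oxygen-hydrogen bond should be intrinsically shorter than a carbon-hydrogen bond. It expected an early transition state to offset this and C7-H7 to be the shorter of the two distances.

Now look at the bond that breaks. The calculation yields C7-H7 of length 1.09 Å at the path's start and C7-H7 at 1.29 Å at the saddle point. The guess of 1.25 Å for C7-H7 proved 0.04 Å too short.

On the oxygen side, the optimised structures show H7-O2 of length 1.27 Å at the saddle point and H7-O2 at 0.98 Å at the product end. The blind guess of 1.27 Å for H7-O2 in the transition structure came out right to the printed digit.

The bond from C7 into the ring system has C4-C7 of length 1.50 Å at the reactant end, C4-C7 at 1.45 Å at the saddle and C4-C7 at 1.40 Å at the product end of the path. The oxyl's own bond has N6-O2 measuring 1.25 Å at the path's reactant end, N6-O2 at 1.32 Å at the transition state and N6-O2 at 1.36 Å in the path's last minimum.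

Then comes the question of height. The structures and energies were produced by a neural network potential named OrbMol v2. The potential aims to copy ωB97M-V with def2-TZVPD. Each electronic energy carries a correction from a small network trained on like steps at the potential's target DFT level. Here, gas-phase free energy (1 atm, 298 K, Grimme's treatment of low modes) is meant, measured from the complex of the two partners. The step faces a 17.2 kcal/mol barrier. The blind forecast of 8.5 kcal/mol for the barrier lay 8.7 kcal/mol too low. For the balance of the step, the computation returns a 3.0 kcal/mol reaction energy between the path's two minima, the products lying together as one complex. The start is one located arrangement of the partners, in one conformer, which need not be the lowest. Thermal terms come from the potential without the correction.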